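The bonds to be made and broken are read from the reaction as drawn, `CC(=O)c1ccc([C:7](=O)[O:9]/[CH:8]=[N:2]/C)cc1>>CC(=O)c1ccc([C:7](=O)[N:2](C)[CH:8]=[O:9])cc1`: N2-C7 forms and O9-C7 breaks. As drawn, from left to right, this step is a Mumm rearrangement. The reactant, `CC(=O)c1ccc([C:7](=O)[O:9]/[CH:8]=[N:2]/C)cc1`, is built on a six-membered benzene ring with two substituents in para positions. One ring carbon carries an acetyl group, which stands apart from the labelled atoms and is drawn unchanged on both sides of the arrow. The opposite ring carbon carries C7, a carbonyl carbon whose doubly bonded oxygen has no label. C7 bears three groups in the reactant: the ring, that carbonyl oxygen and O9. O9 is a bridging oxygen with two single bonds, one to C7 and one to C8. C8 carries one hydrogen and a double bond to N2, and N2 carries a methyl group. The open chain from C7 to N2 therefore runs through O9 and C8, and two atoms separate the carbon and the nitrogen that have to bond. Two other bonds change in the same step: C8-O9 rises to a double bond and C8-N2 drops to a single bond. Each of these two bonds remains in place, so O9 and N2 both stay attached to C8. Reactant and product contain the same atoms, and no formal charge is drawn on either side. The product, `CC(=O)c1ccc([C:7](=O)[N:2](C)[CH:8]=[O:9])cc1`, is new in its N2-C7 bond and its C8-O9 double bond: N2 now bears C7, C8 and the methyl group, and C8 is a formyl carbon.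

Electronic energies in the gas phase, barriers from the reactant at its lowest located minimum; both levels on geometries from B3LYP-D3(BJ)/def2-SVP. The barrier of this step: 22.4 kcal/mol at B3LYP-D3(BJ)/def2-SVP; 24.1 kcal/mol at ωB97M-V/def2-TZVP; the move, +1.7 kcal/mol. The class's own record, 39 steps computed alike: a median move of +1.9 kcal/mol, eight of ten from +0.8 kcal/mol to +2.7 kcal/mol: this step lies inside that span. The barrier at B3LYP-D3(BJ)/def2-SVP with the class's median added came within 1.1 kcal/mol of the barrier at ωB97M-V/def2-TZVP in eight of ten or more of these steps: allow for as much on a next step of the class. On this step itself 22.4 kcal/mol with the median added gives 24.3 kcal/mol, 0.2 kcal/mol from the 24.1 kcal/mol at ωB97M-V/def2-TZVP: within that allowance.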